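`COc1ccc([CH:1]=[N+:7]=[N-:6])cc1.FC(F)(F)OC[C:4]#[CH:5]`

Study notes, one step. C1 is the diazo carbon: it carries one hydrogen and a para-methoxyphenyl ring, and N7 and N6 are the diazo nitrogens next to it. C4 is the inner alkyne carbon and carries the trifluoromethoxymethyl group, a methylene linked through oxygen to a trifluoromethyl group. C5 is the alkyne end and carries one hydrogen. Drawn out, the step is `COc1ccc([CH:1]=[N+:7]=[N-:6])cc1.FC(F)(F)OC[C:4]#[CH:5]>>COc1ccc([C@@H:1]2[N:7]=[N:6][C:4](COC(F)(F)F)=[CH:5]2)cc1`.

The step drawn here, read from left to right, is a 1,3-dipolar cycloaddition of a diazo compound to an alkyne. C1-C5 and N6-C4 form in the same step, C1-N7 drops to a single bond, and C4-C5 drops from a triple to a double bond. The product ring holds five atoms: C1, N7, N6, C4 and C5.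

How high should the climb be from these structures? The forecaster expected the aryl ring to stabilise the diazo reactant by conjugation and to raise the barrier. It reasoned that C1 would lose that conjugation on becoming tetrahedral. The forecaster thought the trifluoromethoxymethyl group would give the charge transfer some help. For the whole step, the forecaster reasoned that two pi bonds would give way to two sigma bonds, and that the lost conjugation would temper the gain.

Time to put energies on this. Unless something else is named, barriers are counted from the separated molecules and given in electronic energy, in the gas phase, at ωB97M-V/def2-TZVP//B3LYP-D3(BJ)/def2-SVP. The calculation finds a 12.0 kcal/mol barrier at ωB97M-V/def2-TZVP//B3LYP-D3(BJ)/def2-SVP in the gas phase, in electronic energy, above the separated molecules for this saddle point. On the height, the blind forecast of 13.0 kcal/mol for the barrier in electronic energy above the separated molecules at ωB97M-V/def2-TZVP//B3LYP-D3(BJ)/def2-SVP in the gas phase lies 1.0 kcal/mol over the calculated value and counts as a hit.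

Which zero a barrier is quoted from is a choice, though. The two partners also form a complex at the reactant end of the path, a minimum of its own. Taken from that complex, the same saddle point has a 16.2 kcal/mol barrier at ωB97M-V/def2-TZVP//B3LYP-D3(BJ)/def2-SVP in the gas phase, in electronic energy, above the complex of the two partners.

The geometry's own level gets a line on the gap between the two zeros. Counted from the complex of the two partners the barrier in electronic energy at B3LYP-D3(BJ)/def2-SVP in the gas phase is 5.9 kcal/mol higher than counted from the separated molecules. One caution: in a basis of this size each partner borrows the other's basis functions once the two are close, which lowers the complex and the transition state by a few kcal/mol against the separated molecules (basis-set superposition).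

Next question: what happens when the geometries stay put and only the energy evaluation changes? The barrier in electronic energy above the separated molecules in the gas phase, always with the saddle point and the minima on both sides as optimised at B3LYP-D3(BJ)/def2-SVP, comes to 8.7 kcal/mol at B3LYP-D3(BJ)/def2-SVP, 6.9 kcal/mol at B3LYP-D3(BJ)/6-31G(d), 9.5 kcal/mol at PBE0-D3(BJ)/def2-TZVP and 12.0 kcal/mol at ωB97M-V/def2-TZVP. Two shifts against the geometry's own level are worth writing down. Swapping the basis set under the same functional is one of them. In electronic energy in the gas phase, the change from B3LYP-D3(BJ)/def2-SVP to B3LYP-D3(BJ)/6-31G(d)//B3LYP-D3(BJ)/def2-SVP lowers the barrier, counted from the separated molecules, by 1.8 kcal/mol. Swapping functional and basis set is the other. In electronic energy in the gas phase, the change from B3LYP-D3(BJ)/def2-SVP to PBE0-D3(BJ)/def2-TZVP//B3LYP-D3(BJ)/def2-SVP moves the barrier, counted from the separated molecules, by 0.8 kcal/mol: the two values count as about the same.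

Last on the barrier come four shifts of another kind. At B3LYP-D3(BJ)/def2-SVP, in electronic energy, a conductor-like polarizable continuum model of acetonitrile in place of the gas phase raises the barrier, counted from the separated molecules, by 1.5 kcal/mol. At B3LYP-D3(BJ)/def2-SVP, in electronic energy, the SMD (solvation model based on density) continuum model of acetonitrile in place of the gas phase moves the barrier, counted from the separated molecules, by 0.7 kcal/mol: the two values count as about the same. Then the second pair. At B3LYP-D3(BJ)/def2-SVP, in electronic energy, a conductor-like polarizable continuum model of toluene in place of the gas phase moves the barrier, counted from the separated molecules, by 0.8 kcal/mol: the two values count as about the same. At B3LYP-D3(BJ)/def2-SVP, in electronic energy, the SMD (solvation model based on density) continuum model of toluene in place of the gas phase moves the barrier, counted from the separated molecules, by 0.2 kcal/mol: the two values count as about the same.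

Then where the step leads. The path ends with a reaction energy of -52.4 kcal/mol at ωB97M-V/def2-TZVP//B3LYP-D3(BJ)/def2-SVP in the gas phase, in electronic energy, between the minima at the two ends of the path. The geometry's own level has a reaction energy of -47.1 kcal/mol at B3LYP-D3(BJ)/def2-SVP in the gas phase, in electronic energy, between the minima at the two ends of the path. The calculation also has a reaction energy of -56.6 kcal/mol at ωB97M-V/def2-TZVP//B3LYP-D3(BJ)/def2-SVP in the gas phase, in electronic energy, between the separate, relaxed molecules of the two sides. The blind forecast of -42.0 kcal/mol for the reaction energy in electronic energy between the separate, relaxed molecules of the two sides at ωB97M-V/def2-TZVP//B3LYP-D3(BJ)/def2-SVP in the gas phase lies 14.6 kcal/mol over the calculated value.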